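Start with the drawing. `C1N[C@H]1[C@H]1CO1` is two three-membered rings joined by one carbon-carbon bond: an epoxide and an aziridine. With labels it is `C1O[C@H:4]1[C@@H]1N[CH2:6]1`. C4 is the epoxide carbon that carries the link to the other ring; it is bonded to the ring oxygen, to the epoxide methylene, to the aziridine methine and to H4. C6 is the methylene carbon of the aziridine, bonded to the nitrogen and to that same methine, and H6 is one of its hydrogens. C4 and C6 are not bonded to each other; the methine carbon lies between them. The products are `[CH-:6]1N[C@H]1[C:4]1=[O+]C1` and `[H][H]`. C4-H4 breaks, C6-H6 breaks, and H6-H4 forms. As drawn, C4 ends up doubly bonded to a positively charged oxygen inside its ring, and C6 is left with a negative formal charge. The reacting atoms C4, H4, H6, C6 and the methine carbon make up a ring of five.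

What would one expect from this alone? The forecaster reasoned that H4 leaves with its electron pair and that H6 leaves as a proton. It thought that an oxygen lone pair pushing toward C4 would loosen C4-H4, so that this bond should change before H6-H4 closes. The forecaster pictured all of this as a single passage over one saddle. It argued that the charge-separated product would lie high above the reactant, so the transition state should come late. The forecaster expected the barrier to be very high, since two ordinary bonds from carbon to hydrogen would have to be given up.

Now walk along the path. Two conventions come in here: unless something else is named, an energy here is an electronic energy at B3LYP-D3(BJ)/def2-SVP in the gas phase, and a barrier is counted from the minimum at the reactant end of the path, and the bond orders are of Wiberg's kind, in the IAO basis.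

The thing to look at near the start of the stretch is how close the two hydrogens stand to each other and to their carbons. In the calculation, 10% into the stretch of the path in which the bonds change, the electronic energy at B3LYP-D3(BJ)/def2-SVP in the gas phase stands at 103.1 kcal/mol above the minimum at the reactant end of the path; H6-H4 is 1.52 Å long (bond order 0.07), C6-H6 is 1.30 Å long (0.86), C4-H4 is 1.36 Å long (0.80).

Where is the top? The calculation gives a barrier of 134.1 kcal/mol in electronic energy above the minimum at the reactant end of the path at B3LYP-D3(BJ)/def2-SVP in the gas phase. On the same geometries it gives a barrier of 142.3 kcal/mol in electronic energy above the minimum at the reactant end of the path at ωB97M-V/def2-TZVP//B3LYP-D3(BJ)/def2-SVP in the gas phase. On the height, the blind forecast of 115.0 kcal/mol for the barrier in electronic energy above the minimum at the reactant end of the path at B3LYP-D3(BJ)/def2-SVP in the gas phase came out 19.1 kcal/mol too low. As for the place of the top, the transition state comes at 40% of the stretch of the path in which the bonds change. On that question, the blind forecast that the transition state would be late does not hold: judged by how far the bond changes have come, the transition state is central.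

Beyond the top, look again at the same three distances, and ask whether the two hydrogens already count as a molecule of their own. In the calculation, 49% into the stretch of the path in which the bonds change, the electronic energy at B3LYP-D3(BJ)/def2-SVP in the gas phase stands at 132.4 kcal/mol above the minimum at the reactant end of the path; H6-H4 is 0.92 Å long (bond order 0.64), C6-H6 is 1.67 Å long (0.31), C4-H4 is 1.75 Å long (0.25).

Do the bonds go one by one? For the two bonds to carbon, along the path C4-H4 and C6-H6 change together. For the aziridine hydrogen and its new partner, along the path C6-H6 and H6-H4 change together. On the sequence the forecaster proposed, the blind forecast that C4-H4 would change before H6-H4 along the path has the numbers leaning for it: the bond orders put C4-H4 ahead, though the lead is not large enough on every measure for a firm call. On the shape of the passage, the forecast that the path would run in one stage holds: the path runs in one stage.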